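The bonds to make in `N#C[C:9]#[N+:8][O-:6].C[N:2](C)/[CH:5]=[CH:4]/C=O>>C[N:2](C)[C@H:5]1[C:9](C#N)=[N:8][O:6][C@@H:4]1C=O` are C9-C5 and O6-C4; none has to break outright. The step drawn here, read from left to right, is a 1,3-dipolar cycloaddition of a nitrile oxide to an alkene.

Start with the nitrile oxide. It is one unbranched chain: the cyano group on C9, a triple bond from C9 to N8, then O6 at the end. N8 carries a formal plus charge and O6 a formal minus charge. C9 has no hydrogen. The alkene partner is a three-carbon chain with a dimethylamino group at one end and a formyl group at the other. C5 holds a hydrogen and the dimethylamino group through N2; C4 holds a hydrogen and the formyl group; the two are joined by the double bond. Note the pairing as drawn: C9 goes to C5, the amino-bearing carbon, and O6 goes to C4, the formyl-bearing carbon. C9-N8 drops to a double bond and C5-C4 drops to a single bond. N8-O6 and N2-C5 are drawn single on both sides of the arrow. The cyano group, the formyl group and the two methyl groups on N2 stand unchanged as drawn. New in the product is a five-membered ring, running C5, C9, N8, O6, C4 and back to C5. C9 there bears the cyano group outside the ring, C5 the dimethylamino group, C4 the formyl group, and neither N8 nor O6 bears a formal charge. C5 and C4 are now stereocentres, each with its configuration drawn.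

Gas phase, electronic energies, barriers from the separated molecules; the geometries come from B3LYP-D3(BJ)/def2-SVP. +3.4 kcal/mol: by so much this step's barrier moves from B3LYP-D3(BJ)/def2-SVP, 14.2 kcal/mol, to ωB97M-V/def2-TZVP, 17.6 kcal/mol. Over 1,453 steps of the class, computed alike, that change has a median of +4.9 kcal/mol; its middle eight tenths run from +3.8 kcal/mol to +5.7 kcal/mol: this step lies under the lower end of that span. In eight of ten or more of these steps the class's median, added to the barrier at B3LYP-D3(BJ)/def2-SVP, gave the barrier at ωB97M-V/def2-TZVP to within 1.1 kcal/mol: on a next step of the class computed alike allow for that much. This step's own sum, 19.1 kcal/mol, misses its barrier at ωB97M-V/def2-TZVP by 1.5 kcal/mol: more than the allowance.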